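Notes to self, so I can rebuild this step from the drawing alone. As drawn: `c1coc(-c2cc[n:5][c:7]([N:2]=[N+:8]=[N-:9])c2)n1>>c1coc(-c2cc[n:5]3[n:9][n:8][n:2][c:7]3c2)n1`. On the left, N5 is the bare ring nitrogen of the six-membered ring, and its neighbour C7 carries the azide group through N2. Along that chain, N8 is the central nitrogen with a formal plus, and N9 is the end nitrogen with a formal minus. An oxazole ring hangs on the six-membered ring, joined through the oxazole carbon that stands between its oxygen and its nitrogen. One ring carbon separates the point of attachment from C7. The oxazole ring is drawn unchanged on the right.

The product carries no formal charges as drawn. A new five-membered ring of four nitrogens and one carbon shares an edge with the six-membered ring. The bond that has to form is N5-N9, joining the ring nitrogen to the end of the azide group. As drawn, from left to right, this step is an azide-tetrazole ring closure.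

The saddle point and the minima on both sides were optimised at B3LYP-D3(BJ)/def2-SVP, in gas phase. Every other level here is a single point on those structures. Open questions: how high is the barrier to making N5-N9, how far does that number differ from level to level, and what sign does the reaction energy take?

Convention for what comes: barriers are counted from the reactant at its lowest located minimum; unless something else is named they are given in electronic energy, in the gas phase, at B3LYP-D3(BJ)/def2-SVP. The geometry's own level places the saddle point at a barrier of 20.5 kcal/mol in electronic energy above the reactant at its lowest located minimum at B3LYP-D3(BJ)/def2-SVP in the gas phase. The first single point gives a barrier of 21.2 kcal/mol in electronic energy above the reactant at its lowest located minimum at B3LYP/def2-SVP//B3LYP-D3(BJ)/def2-SVP in the gas phase. Next comes a barrier of 21.2 kcal/mol in electronic energy above the reactant at its lowest located minimum at M06-2X/6-31G(d)//B3LYP-D3(BJ)/def2-SVP in the gas phase. The same structures then carry a barrier of 22.6 kcal/mol in electronic energy above the reactant at its lowest located minimum at M06-2X/6-311+G(d,p)//B3LYP-D3(BJ)/def2-SVP in the gas phase. After that I have a barrier of 21.0 kcal/mol in electronic energy above the reactant at its lowest located minimum at ωB97X-D/6-311+G(d,p)//B3LYP-D3(BJ)/def2-SVP in the gas phase. The final single point gives a barrier of 20.1 kcal/mol in electronic energy above the reactant at its lowest located minimum at ωB97M-V/def2-TZVP//B3LYP-D3(BJ)/def2-SVP in the gas phase.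

Now the energy of the right side against the left, in the same order of levels. The starting entry is a reaction energy of 0.7 kcal/mol in electronic energy between the separate, relaxed molecules of the two sides at B3LYP-D3(BJ)/def2-SVP in the gas phase. The calculation then gives a reaction energy of 1.5 kcal/mol in electronic energy between the separate, relaxed molecules of the two sides at B3LYP/def2-SVP//B3LYP-D3(BJ)/def2-SVP in the gas phase. Next on my list is a reaction energy of -5.4 kcal/mol in electronic energy between the separate, relaxed molecules of the two sides at M06-2X/6-31G(d)//B3LYP-D3(BJ)/def2-SVP in the gas phase. Then comes a reaction energy of -2.9 kcal/mol in electronic energy between the separate, relaxed molecules of the two sides at M06-2X/6-311+G(d,p)//B3LYP-D3(BJ)/def2-SVP in the gas phase. The step also has a reaction energy of -3.6 kcal/mol in electronic energy between the separate, relaxed molecules of the two sides at ωB97X-D/6-311+G(d,p)//B3LYP-D3(BJ)/def2-SVP in the gas phase. To close the list, I note a reaction energy of -4.8 kcal/mol in electronic energy between the separate, relaxed molecules of the two sides at ωB97M-V/def2-TZVP//B3LYP-D3(BJ)/def2-SVP in the gas phase.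

How far does each barrier stand from the one at the geometry's own level? Taking the levels in the order used above, going from B3LYP-D3(BJ)/def2-SVP to B3LYP/def2-SVP//B3LYP-D3(BJ)/def2-SVP, in electronic energy in the gas phase, moves the barrier, counted from the reactant at its lowest located minimum, by 0.7 kcal/mol, which counts as about the same. Next, going from B3LYP-D3(BJ)/def2-SVP to M06-2X/6-31G(d)//B3LYP-D3(BJ)/def2-SVP, in electronic energy in the gas phase, moves the barrier, counted from the reactant at its lowest located minimum, by 0.7 kcal/mol, which counts as about the same. Then, going from B3LYP-D3(BJ)/def2-SVP to M06-2X/6-311+G(d,p)//B3LYP-D3(BJ)/def2-SVP, in electronic energy in the gas phase, raises the barrier, counted from the reactant at its lowest located minimum, by 2.1 kcal/mol. For the following entry, going from B3LYP-D3(BJ)/def2-SVP to ωB97X-D/6-311+G(d,p)//B3LYP-D3(BJ)/def2-SVP, in electronic energy in the gas phase, moves the barrier, counted from the reactant at its lowest located minimum, by 0.5 kcal/mol, which counts as about the same. Finally, going from B3LYP-D3(BJ)/def2-SVP to ωB97M-V/def2-TZVP//B3LYP-D3(BJ)/def2-SVP, in electronic energy in the gas phase, moves the barrier, counted from the reactant at its lowest located minimum, by 0.4 kcal/mol, which counts as about the same.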